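Let us begin at the reactant end of the path, with both molecules as drawn, and put the whole step on the board: `c1csc([C:6]#[N+:3][O-:9])c1.O=C1CC[CH:7]=[C:1]1Br>>O=C1CC[C@@H:7]2[O:9][N:3]=[C:6](c3cccs3)[C@:1]12Br`. Read the left side with me. C6 carries a thiophene ring and is drawn with a triple bond to N3. N3 carries a formal positive charge and is bonded to O9, which carries a formal negative charge. So you have a chain of three atoms, C6, N3 and O9, with a carbon at one end and an oxygen at the other. The partner is a ketone in a five-membered ring. Its double bond joins C1 and C7. C1 carries the bromine and stands next to the carbonyl carbon, while C7 carries a hydrogen and is joined to a ring methylene.

Now read across to the right side. C6 is bonded to C1 and O9 is bonded to C7, so two bonds form. C1, C7, O9, N3 and C6 make up a new ring of five atoms, and this ring shares C1-C7 with the old one. C1-C7 drops to a single bond. C6-N3 is drawn triple on the left and double on the right. The bromine stays on C1. The step drawn here, read from left to right, is a 1,3-dipolar cycloaddition of a nitrile oxide to an alkene.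

You need two conventions for the numbers ahead. For all that comes, the level is B3LYP-D3(BJ)/def2-SVP in the gas phase, the energies are given in electronic energy and a barrier is counted from the complex of the two partners, unless something else is named. Bond orders are Wiberg bond orders in the IAO basis.

Now walk along the path with me. Where does the transition state lie? The transition state comes at 41% of the stretch of the path in which the bonds change. Keep your eye on the atom pairs C6 and C1, and O9 and C7. 41% of the way along the stretch of the path in which the bonds change, the electronic energy at B3LYP-D3(BJ)/def2-SVP in the gas phase lies 16.3 kcal/mol above the complex of the two partners; C6-C1 measures 2.24 Å (bond order 0.27), O9-C7 measures 2.08 Å (0.32). How high is the climb for this step? You are looking at a barrier that comes to 16.3 kcal/mol above the complex of the two partners, in electronic energy at B3LYP-D3(BJ)/def2-SVP in the gas phase. Beside it stands a barrier that comes to 18.0 kcal/mol above the complex of the two partners, in electronic energy at ωB97M-V/def2-TZVP//B3LYP-D3(BJ)/def2-SVP in the gas phase. How far have the forming bonds come at the transition state? The two forming bonds have made 31% of their change in bond order at the transition state, on average: by that measure (under 40% early, over 60% late) it is early; where it lies on the way, in per cent of the stretch, is another measure.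

Along the path the bonds change in one stage. Do C6-C1 and O9-C7 change together or one after the other? Along the path O9-C7 and C6-C1 change together. Bond by bond, C6-C1 reaches half of its change at 58% of the stretch of the path in which the bonds change, and O9-C7 reaches half of its change at 53% of that stretch.

Stay with C6-C1 and O9-C7 and go on along the path. 99% of the way along the stretch of the path in which the bonds change, the electronic energy at B3LYP-D3(BJ)/def2-SVP in the gas phase lies 19.3 kcal/mol below the complex of the two partners; C6-C1 measures 1.60 Å (bond order 0.91), O9-C7 measures 1.52 Å (0.87). Mind you, the point at 99% of that stretch is not the path's end: its energy stands 10.6 kcal/mol above the minimum at the product end of the path. For the whole step the calculation gives a reaction energy that comes to -29.9 kcal/mol between the minima at the two ends of the path, in electronic energy at B3LYP-D3(BJ)/def2-SVP in the gas phase. B3LYP-D3(BJ)/def2-SVP puts this step's reaction energy too high: on the same geometries ωB97M-V/def2-TZVP gives -38.4 kcal/mol.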